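Student: Here is the reaction, `C/[C:8](O)=[C:9](/C)N[CH:4]=O>>C[CH:8](O)[C:9]1(C)N[C:4]1=O`: which of the bonds C8-H4, C9-C4 and C4-H4 have to be made, and which broken?

Tutor: In this step a carbon-carbon bond forms, a carbon-hydrogen bond forms, a carbon-hydrogen bond breaks and a carbon-carbon double bond becomes a single bond; the steps of its class, steps that start from one molecule, taken from a public data set and computed anew, all share this pattern of bonds between the same elements. Of a structure only the changing bonds, and which of them have an atom in common, decide on membership; 9 non-hydrogen atoms is the largest member's size. C8-H4 and C9-C4 have to be made, and C4-H4 has to be broken. H4 starts on C4 and ends on C8. The reactant is an open chain, an enol with a formamide nitrogen on its double bond. C8 bears a hydroxyl group and a methyl group, and C8-C9 is the double bond. C9 bears a second methyl group and the nitrogen. That nitrogen bears a hydrogen and is joined to C4, the formyl carbon, which bears the carbonyl oxygen and H4. C8-C9 drops to a single bond. At the saddle point the reacting atoms C8, C9, C4 and H4 form a ring of four atoms. New in the product is a three-membered ring of C9, the nitrogen and C4, with C4 as its carbonyl carbon. C8 now bears the former H4 beside its hydroxyl and methyl groups, and C9 now bears C4 as well.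

One level throughout, B3LYP-D3(BJ)/def2-SVP, gas phase, geometries and harmonic frequencies included; in this class one molecule passes through the saddle point; each barrier is taken from the minimum at the reactant end of the path. Vibrations keep half a quantum each even at absolute zero: the zero-point energy; its change on the way to the saddle point goes into the barrier. For this step the calculation gives 92.0 kcal/mol in electronic energy and 88.5 kcal/mol with zero-point energy: its correction is -3.5 kcal/mol. In the 53 steps counted for this class the median correction is -3.5 kcal/mol, four in five from -4.1 kcal/mol to -2.7 kcal/mol; this step's correction lies inside that range. An estimate for a further step of the class: its electronic barrier with 3.5 kcal/mol taken off, give or take 0.8 kcal/mol; at least four counted steps in five bear that out. Checked on this step itself: 88.5 kcal/mol from the rule, 88.5 kcal/mol from the calculation, a distance of 0.0 kcal/mol, inside the margin.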